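A: The problem as set. Take `O=[CH:3]/[C:7](O)=[CH:2]\[OH:1]>>O[C:7]#[CH:2].O=[CH:3][OH:1]`. How high is the barrier above the reactant, and which of C3-O1 and C7-C3 is further along at the transition state? The convention for the answer comes next. The RGD1 data set gives the saddle point and the energies: electronic energies at B3LYP-D3/TZVP in the gas phase, each side as the set optimised it, each molecule on its own. Ours, on the set's geometries, are the bond orders (Wiberg, IAO basis) and the IAO charges, at B3LYP-D3(BJ)/def2-SVP. The set assigned the saddle point to this reaction with a trained classifier, and it reports no path followed from it at a DFT level.

B: What do the drawn structures say?

A: In the reactant O1 sits on C2, and C7 carries both a hydroxyl group and the aldehyde carbon C3. In the products O1 is bonded to C3. So C3-O1 forms, while C7-C3 breaks and C2-O1 breaks. The reacting atoms O1, C2, C7 and C3 form a ring of four atoms at the transition state.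

B: What would one expect from that alone?

A: The forecaster reasoned that a four-membered cyclic transition state is awkward and should cost a great deal. It thought that attack of O1 on the carbonyl carbon, with a push from the hydroxyl oxygen on C7, should take something off that cost. The forecaster pictured the new bond to C3 as developed but long, and it expected C7-C3 to be stretched beyond a single bond.

B: Then the height of the climb.

A: The calculation finds a barrier of 82.6 kcal/mol above the reactant. The blind forecast of 57.0 kcal/mol for the barrier came out 25.6 kcal/mol too low.

B: And the two sides against each other?

A: The balance is a reaction energy that comes to 37.7 kcal/mol. For the way back there is a reverse barrier above the separate products that comes to 44.9 kcal/mol.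

B: What is the geometry of the four-atom ring?

A: The saddle point has lengths of 1.55 Å for C3-O1 and 1.69 Å for C7-C3 and 2.05 Å for C2-O1 at the transition state. On the new bond: the forecast of 1.85 Å for C3-O1 came out 0.30 Å too long. The forecast of 2.05 Å for C7-C3 came out 0.36 Å too long.

B: How far has each of the two bonds come?

A: In shares of bond order, C3-O1 stands at 63% of its change in bond order, and C7-C3 stands at 42% of its change in bond order.

Answer: a barrier of 82.6 kcal/mol above the reactant at B3LYP-D3/TZVP; C3-O1 further along than C7-C3 at the transition state.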